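What has to be made and broken in `CC(C)(C)[C:8](=[CH2:5])[CH2:2][O:6][S@@:4](C)=O>>CC(C)(C)[C:8]([CH2:5][S@:4](C)(=O)=[O:6])=[CH2:2]`?

As drawn, from left to right, this step is a [2,3] rearrangement of an allyl sulfinate to an allyl sulfone.

Start with the drawn bonds: C5-S4 has to form and C2-O6 has to break. In the reactant, O6 links S4 to the methylene carbon C2, and C2 is joined to C8. C8 carries a tert-butyl group and is doubly bonded to the terminal methylene carbon C5. S4 bears a methyl group, a doubly bonded oxygen and O6, three substituents as drawn. In the product, S4 bears four: the methyl group, that same doubly bonded oxygen, O6 and C5. O6-S4 rises to a double bond, C5-C8 drops to a single bond, and C8-C2 rises to a double bond. C2 is the terminal methylene carbon of the product, and C5 links C8 to S4. At the saddle point the reacting atoms C2, C8, C5, S4 and O6 form a ring of five atoms.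

Every structure stays as optimised in the gas phase; a solvent model changes the energy alone; barriers are heights above the reactant at its lowest located minimum; all barriers rest on electronic energies from B3LYP-D3(BJ)/def2-SVP. The barrier of this step is 35.3 kcal/mol in the gas phase, 32.1 kcal/mol in a conductor-like polarizable continuum model of acetonitrile, a shift of -3.2 kcal/mol with the change of medium. With 96 steps of this class counted, the median shift of the barrier is -3.2 kcal/mol; eight of ten lie between -4.4 kcal/mol and -2.5 kcal/mol; this step is one of the counted; it lies within that span. Turning to a further step of this class, the class's rule gives that step's barrier in the conductor-like model of acetonitrile as the one in the gas phase less 3.2 kcal/mol; the margin on that is 1.2 kcal/mol, the span's greatest distance from the median; the margin is as wide as the shift scatters in the class and says nothing of a model's accuracy. Put to this step, the rule gives 35.3 kcal/mol less 3.2 kcal/mol, or 32.1 kcal/mol: to the tenth the barrier computed in the conductor-like model of acetonitrile; without the 3.2 kcal/mol of the rule the gap is 3.2 kcal/mol.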